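`C/[CH:5]=[CH:4]/[CH2:3][O:7]/[CH:2]=[CH:9]/C#N`

C9-C5 has to be made and O7-C3 has to be broken to get across `C/[CH:5]=[CH:4]/[CH2:3][O:7]/[CH:2]=[CH:9]/C#N>>C[C@@H:5]([CH:4]=[CH2:3])[C@H:9](C#N)[CH:2]=[O:7]`. Take the starting material apart the way a bench chemist reads it. Oxygen O7 stands between two carbon pieces. On one side is a butenyl piece: C3 is a methylene group bonded to O7 and to C4, and C4 is double-bonded to C5, which carries the methyl group. On the other side is a vinyl piece: C2 is bonded to O7 and double-bonded to C9, and C9 carries the cyano group. Both double bonds are drawn trans. So this is an allyl vinyl ether, and the change is a Claisen rearrangement. Counting along the chain from C9 through C2, O7, C3 and C4 to C5 gives six atoms, so the two carbons that have to meet are the two ends of that chain.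

Four further bonds change their order in the same step. C2-O7 rises to a double bond, and C2 ends up as the aldehyde carbon. C3-C4 rises to a double bond, which leaves a vinyl group on C5. C9-C2 drops to a single bond, and C4-C5 drops to a single bond. The methyl group and the cyano group stay where they are, on C5 and on C9. What comes out has two neighbouring stereocentres: C5 carries the methyl group, the vinyl group and a hydrogen, while C9 carries the cyano group, the aldehyde carbon C2 and a hydrogen. Neither the starting material nor the product as drawn holds a ring. At the saddle point the reacting atoms form a ring of six atoms, in a boat shape.

No structure was relaxed in a solvent: each number there rests on single points at the gas-phase geometries and is set against the gas phase; energies are electronic, at B3LYP-D3(BJ)/def2-SVP, the barrier counted from the minimum at the reactant end of the path; 0.5 kcal/mol or less counts as about the same. For this rearrangement the calculation gives a barrier of 28.0 kcal/mol in the gas phase. The new bond C9-C5 joins the carbon bearing the cyano group to the carbon bearing the methyl group. The conductor-like model lowers the barrier by 1.3 kcal/mol in acetonitrile and lowers it by 0.6 kcal/mol in toluene. O7 stays bonded to C2 across the step. SMD lowers the barrier by 0.8 kcal/mol in acetonitrile and lowers it by 0.1 kcal/mol in toluene: the second counts as about the same as in the gas phase. The conductor-like model and SMD lie within 0.5 kcal/mol of each other in the barrier, for each solvent. Charges are IAO charges. The labelled atoms are the chain C9, C2, O7, C3, C4 and C5 as drawn, and at them C9-C5 forms, O7-C3 breaks, C2-O7 and C3-C4 each rise to a double bond, and C9-C2 and C4-C5 each drop to a single bond. Signs aside, the labelled atoms bear 0.16 e more charge at the transition state than at the reactant end of the path. In every 100 steps computed alike whose labelled atoms bear over 0.10 e more charge, signs aside, at the transition state, acetonitrile in the conductor-like model lowers the barrier in 64, raises it in 16 and leaves it about the same in 20: this step belongs to the 64 with the lower barrier; in SMD acetonitrile lowers this step's barrier.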